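Question: in the reaction `[CH:3]#[N+:7][NH-:4].CC[C:8]#[C:9]C(=O)OC>>CC[c:8]1[cH:3][n:7][nH:4][c:9]1C(=O)OC`, which bonds change at the saddle point, and how high is its barrier?

Two bonds have to be made, C3-C8 and N4-C9, and no atom leaves, so none has to be broken outright. What gives way instead is bond order. C3-N7 is drawn as a triple bond in `[CH:3]#[N+:7][NH-:4]`, and C8-C9 is drawn as a triple bond in `CCC#CC(=O)OC`; in `CC[c:8]1[cH:3][n:7][nH:4][c:9]1C(=O)OC` both are bonds of a ring. N7-N4 is drawn as a single bond between two charged nitrogens at the start and as a ring bond at the end.

The partner `[CH:3]#[N+:7][NH-:4]` is a chain of three heavy atoms. C3 carries one hydrogen, N7 bears the formal plus charge and carries none, and N4 bears the formal minus charge and carries one hydrogen. The two ends of this chain, C3 and N4, are the atoms that take up the new bonds. In `CC[C:8]#[C:9]C(=O)OC` the two alkyne carbons are C8, which bears the ethyl group, and C9, which bears the methyl ester group.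

C3 joins C8 and N4 joins C9, so the ethyl group and the ester group end up on neighbouring ring carbons. Read round the product, the ring runs C8, C3, N7, N4, C9 and back to C8: a pyrazole ring of five atoms with its two nitrogens adjacent. N7 is the one ring atom with neither a hydrogen nor a substituent. The drawn structures show a hydrogen on C3 and on N4 at both ends, so no bond to hydrogen has to change. The formal charges on N7 and N4 are gone as drawn in the product, which is neutral at every atom.

At the transition state of this step the reacting atoms form a ring of five atoms: C3, N7, N4, C9 and C8. What remains is the height of that saddle point.

No structure was relaxed in a solvent: each number there rests on single points at the gas-phase geometries and is set against the gas phase; energies are electronic, at B3LYP-D3(BJ)/def2-SVP, the barrier counted from the complex of the two partners; 0.5 kcal/mol or less counts as about the same. The calculation finds a barrier of 14.2 kcal/mol in the gas phase for this step. In acetonitrile the conductor-like model lowers the barrier by 2.1 kcal/mol and SMD lowers it by 2.2 kcal/mol. In toluene the conductor-like model lowers the barrier by 1.1 kcal/mol and SMD lowers it by 1.0 kcal/mol. In the conductor-like model the barrier comes out 1.0 kcal/mol lower in acetonitrile than in toluene. By charge is meant the IAO charge. The labelled atoms are C3, N7 and N4 of `[CH:3]#[N+:7][NH-:4]` and C8 and C9 of `CC[C:8]#[C:9]C(=O)OC`, and the bonds that change at them are C3-C8 and N4-C9, which form, and C3-N7, N7-N4 and C8-C9, whose order changes. The labelled atoms bear 0.31 e less charge, whatever its sign, at the transition state than at the reactant end of the path. Take 100 steps computed alike whose labelled atoms bear over 0.10 e less charge, signs aside, at the transition state: acetonitrile in the conductor-like model lowers the barrier in 31 of them, leaves it about the same in 36 and raises it in 33; this step is among the 31 with the lower barrier; in SMD acetonitrile lowers this step's barrier.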